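`CCC(C)(C)[S@H+:6][Si-:2](C)C`

Two methyl groups sit on Si2, and S6 bears a carbon that carries one ethyl and two methyl groups, in the labelled reaction `CCC(C)(C)[S@H+:6][Si-:2](C)C>>CCC(C)(C)[S:6][SiH:2](C)C`. As drawn, from left to right, this step is a shift of a hydrogen from sulfur to silicon in the Lewis adduct of a silylene with a single thiol molecule, the second half of the insertion into the S-H bond, computed in the gas phase. On the left stands `CCC(C)(C)[SH+:6][Si-:2](C)C`, one molecule with two formal charges, plus on S6 and minus on Si2. S6 has three partners in it: the carbon with the ethyl group, Si2 and H6. Si2 has three as well: S6 and its two methyl carbons. On the right stands `CCC(C)(C)[S:6][SiH:2](C)C`, a neutral molecule with no formal charge on either atom. S6 has two partners there, the same carbon and Si2, and Si2 has four: S6, the former H6 and the two methyl carbons. H6 passes from S6 to Si2: the S6-H6 bond breaks and the Si2-H6 bond forms. One set of geometries, optimised at B3LYP-D3(BJ)/def2-SVP, serves both levels; each reaction energy is taken between the reactant and the product, each at its lowest located minimum; the energies are electronic, in the gas phase. The reaction energy of this step is -50.9 kcal/mol at B3LYP-D3(BJ)/def2-SVP, -53.4 kcal/mol at ωB97M-V/def2-TZVP: a shift of -2.5 kcal/mol. Over 141 counted steps of this class, the same change of level shifts the reaction energy by -1.7 kcal/mol in the median, by -2.5 kcal/mol to -0.9 kcal/mol in eight of ten; this step, one of those counted, lies at the lower end of that span. On a further step of the class, its reaction energy at B3LYP-D3(BJ)/def2-SVP less 1.7 kcal/mol stands for the one at ωB97M-V/def2-TZVP; 0.8 kcal/mol is the margin (how far that span reaches from its median); the margin is on the shift between the two levels alone, not on how accurate either level is. For this step the rule yields -50.9 kcal/mol less 1.7 kcal/mol, that is -52.6 kcal/mol; the calculation at ωB97M-V/def2-TZVP has -53.4 kcal/mol, a gap of 0.8 kcal/mol, inside the margin; taken over unchanged, the value at B3LYP-D3(BJ)/def2-SVP would lie 2.5 kcal/mol from the one at ωB97M-V/def2-TZVP.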